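What happens to the bonds in this step, `C=[C:8]([C:2](=O)O)/[CH:5]=[N:3]/O>>C=[C:8]=[CH:5][N:3](O)[C:2](=O)O`, and how high is its barrier?

C2-N3 must form and C2-C8 must break. What is called its class here: steps of two public data sets, computed anew, whose bonds form, break and change in order between the same elements and in the same pattern as this one's.

Let us take the reactant piece by piece, beginning at C8. This carbon has three neighbours: an unlabelled methylene carbon joined to it by a double bond, the carboxylic acid carbon C2 joined by a single bond, and C5 joined by a single bond. C2 bears a carbonyl oxygen and a hydroxyl group, and it keeps both of them throughout this step. C5 bears one hydrogen and is joined to N3 by a double bond. N3 carries a hydroxyl group, and this end of the molecule is an oxime.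

Now follow the chain C2, C8, C5, N3. Its two ends have no bond to each other in the reactant, and the new bond joins them. The whole carboxyl group passes from C8 to N3 in this step. The other two changes lie along the same chain. C8-C5 rises to a double bond. C5-N3 drops to a single bond. At the saddle point the reacting atoms C2, C8, C5 and N3 form a ring of four atoms. Both species are neutral as drawn and have the same atoms, with none entering or leaving.

The product `C=[C:8]=[CH:5][N:3](O)[C:2](=O)O` has an allene as its new carbon chain, with C8 doubly bonded to the methylene carbon and to C5. N3 now bears three single bonds, to C5, to its hydroxyl group and to the carboxyl carbon C2.

On geometries from B3LYP-D3(BJ)/def2-SVP throughout: electronic energies in the gas phase, with barriers from the minimum at the reactant end of the path. 0.0 kcal/mol: by so much this step's barrier moves from M06-2X/def2-TZVP, 72.2 kcal/mol, to ωB97M-V/def2-TZVP, 72.2 kcal/mol. The 282 steps of its class computed alike show -0.1 kcal/mol in the median for that change, eight of ten between -0.8 kcal/mol and +1.0 kcal/mol: this step lies inside that span. A small median move, -0.1 kcal/mol: what counts on a next step of this class computed alike is the allowance, 1.1 kcal/mol around the barrier at M06-2X/def2-TZVP with the median added: it held in eight of ten or more of these steps. On this step itself 72.2 kcal/mol with the median added gives 72.1 kcal/mol, 0.1 kcal/mol from the 72.2 kcal/mol at ωB97M-V/def2-TZVP: within that allowance; with nothing added the two barriers lie 0.0 kcal/mol apart; this step is one of the 282 steps counted.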